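The forecaster saw the structures, the bonds that change, the level and the medium. Of the calculation's numbers it had none.

The reaction as drawn is `CC(C)(C)/[CH:1]=[CH:4]/[CH2:6][B:3](Cl)Cl>>CC(C)(C)[C@@H:1]([CH:4]=[CH2:6])[B:3](Cl)Cl`.

The step drawn here, read from left to right, is a 1,3-borotropic shift of an allylboron compound.

What can be read off the drawing? In the reactant, boron with its two chlorines is bonded to the methylene carbon C6. The tert-butyl group stands on C1, and C1 is joined to C4 by the double bond. In the product, boron and the tert-butyl group share C1, and the alkene is terminal. B3-C1 forms and B3-C6 breaks. C4-C1 drops to a single bond, and C6-C4 rises to a double bond.

What should the shift look like from the structures alone? The forecaster reasoned that the empty p orbital on boron would let it reach the alkene. It pictured boron bridging C1 and C6 with C4 as the apex.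

How hard should the step be? The forecaster argued that the two chlorines should temper the acidity of boron through lone-pair donation. That should weaken the bridging contact and add to the barrier. The tert-butyl group near the approaching boron should add to it as well. The forecaster judged the step accessible all the same.

Where should the transition state lie? The forecaster argued that the product should be the less stable side, since it would trade an internal alkene for a terminal one and would put boron and the tert-butyl group on one carbon. The transition state should then shift toward the product side and be late. B3-C1 should be fairly short at that point, and B3-C6 should be stretched further.

What geometry does the calculation reach? It locates a transition state with a single imaginary frequency of 343i cm-1.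

The breaking bond comes next. The path opens with a B3-C6 distance of 1.57 Å at the reactant end of the path. The optimised saddle point has a B3-C6 distance of 1.89 Å at the transition state, and the forecast of 2.25 Å for B3-C6 came out 0.36 Å too long.

Now the forming bond, seen from the far side of the path. The path closes with a B3-C1 distance of 1.58 Å at the product end of the path. Back at the saddle point there is a B3-C1 distance of 1.73 Å at the transition state. The forecast of 2.05 Å for B3-C1 came out 0.32 Å too long.

How do the two lengths stand to each other? B3-C6 at the transition state, 1.89 Å, is longer than B3-C1, 1.73 Å.

And how do the two share the motion across the saddle point? B3-C1 makes up 28% of the stretching of the two forming and breaking bonds in the imaginary mode, and B3-C6 makes up 72% of the stretching of the two forming and breaking bonds in the imaginary mode.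

How far has each bond come by then? In what now follows, the bond orders are of Wiberg's kind, in the IAO basis and the charges are IAO charges, at B3LYP-D3(BJ)/def2-SVP. The computed structure has B3-C1 with a bond order of 0.67 at the transition state and B3-C6 with a bond order of 0.54. Within the allyl frame it has C6-C4 with a bond order of 1.34 and C4-C1 with a bond order of 1.19. B3-C1 has covered 68% of the way to its product bond order, and B3-C6 has covered 47% of the way to its product bond order. The two forming and breaking bonds have made 57% of their change in bond order on average. The blind forecast that the transition state would be late does not hold: this is a central transition state. At the transition state, B3-C1 is further along than B3-C6. Along the path the bonds change in one stage.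

What happens to the charges at the three atoms that the shift involves? B3 carries a charge of 0.20 e on B3 at the reactant end of the path and a charge of 0.13 e on B3 at the transition state. C6 carries a charge of -0.40 e on C6 at the reactant end of the path and a charge of -0.30 e on C6 at the transition state. C1 carries a charge of -0.13 e on C1 at the reactant end of the path and a charge of -0.19 e on C1 at the transition state.

That leaves the energies. For these, barriers are counted from the reactant at its lowest located minimum; unless something else is named they are given in electronic energy, in the gas phase, at PBE0-D3(BJ)/def2-TZVP//B3LYP-D3(BJ)/def2-SVP. For the whole step there is a reaction energy in electronic energy between the separate, relaxed molecules of the two sides at PBE0-D3(BJ)/def2-TZVP//B3LYP-D3(BJ)/def2-SVP in the gas phase that comes to 4.5 kcal/mol.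

How high is the climb to the transition state? It comes out as a barrier of 20.3 kcal/mol in electronic energy above the reactant at its lowest located minimum at PBE0-D3(BJ)/def2-TZVP//B3LYP-D3(BJ)/def2-SVP in the gas phase. The blind forecast of 19.0 kcal/mol for the barrier in electronic energy above the reactant at its lowest located minimum at PBE0-D3(BJ)/def2-TZVP//B3LYP-D3(BJ)/def2-SVP in the gas phase came out 1.3 kcal/mol too low, which counts as a hit.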